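A: Start from the drawn structure, `C[C:8](C)([CH3:1])[CH:3](O)[CH:6]=O`. C8 is a quaternary carbon carrying three methyl groups, one of them C1. Its neighbour C3 bears a hydroxyl group and a hydrogen, and C3 is joined to the aldehyde carbon C6.

B: And the products?

A: `C[C:8](C)=[CH:3]O` and `O=[CH:6][CH3:1]`. The methyl carbon C1 ends up on the aldehyde carbon, so C1-C6 forms. To release the two fragments, C8-C1 breaks and C3-C6 breaks. Between the two carbons that stay behind, C8-C3 rises to a double bond, and the hydroxyl group remains on C3.

B: So a methyl group is handed from C8 to C6 while C6 departs from C3. Which atoms take part at the saddle point?

A: C1, C8, C3 and C6. At the transition state the reacting atoms form a ring of four atoms.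

B: Two carbon-carbon bonds are given up and one is made. How high is the barrier for that, and how does the number depend on the level that is asked?

A: A convention comes before any energy: unless something else is named, an energy here is an electronic energy at B3LYP-D3(BJ)/def2-SVP in the gas phase, and a barrier is counted from the minimum at the reactant end of the path. The saddle point and the minima on both sides were optimised there, and every other level is a single point on those geometries.

B: Then the geometry's own level, please.

A: The calculation finds a 78.0 kcal/mol barrier in electronic energy above the minimum at the reactant end of the path at B3LYP-D3(BJ)/def2-SVP in the gas phase. Between the two ends of the path it has a reaction energy in electronic energy between the minima at the two ends of the path at B3LYP-D3(BJ)/def2-SVP in the gas phase that comes to 11.6 kcal/mol.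

B: Next by name is the same level with its dispersion term left off. What does it give?

A: For the climb it yields a 78.3 kcal/mol barrier in electronic energy above the minimum at the reactant end of the path at B3LYP/def2-SVP//B3LYP-D3(BJ)/def2-SVP in the gas phase. As for the shift, set against B3LYP-D3(BJ)/def2-SVP, B3LYP/def2-SVP//B3LYP-D3(BJ)/def2-SVP moves the barrier, counted from the minimum at the reactant end of the path, by 0.3 kcal/mol, which counts as about the same, both in electronic energy in the gas phase. The two minima are separated by a reaction energy in electronic energy between the minima at the two ends of the path at B3LYP/def2-SVP//B3LYP-D3(BJ)/def2-SVP in the gas phase that comes to 7.0 kcal/mol.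

B: Now the two levels with the other basis set. Take them one at a time.

A: One of them returns an 81.7 kcal/mol barrier in electronic energy above the minimum at the reactant end of the path at M06-2X/def2-TZVP//B3LYP-D3(BJ)/def2-SVP in the gas phase. In terms of the shift, set against B3LYP-D3(BJ)/def2-SVP, M06-2X/def2-TZVP//B3LYP-D3(BJ)/def2-SVP raises the barrier, counted from the minimum at the reactant end of the path, by 3.7 kcal/mol, both in electronic energy in the gas phase. For the fragmentation as a whole this level has a reaction energy in electronic energy between the minima at the two ends of the path at M06-2X/def2-TZVP//B3LYP-D3(BJ)/def2-SVP in the gas phase that comes to 15.7 kcal/mol.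

B: And the remaining one?

A: Here the computed result is an 81.9 kcal/mol barrier in electronic energy above the minimum at the reactant end of the path at ωB97M-V/def2-TZVP//B3LYP-D3(BJ)/def2-SVP in the gas phase. Set against B3LYP-D3(BJ)/def2-SVP, ωB97M-V/def2-TZVP//B3LYP-D3(BJ)/def2-SVP raises the barrier, counted from the minimum at the reactant end of the path, by 3.9 kcal/mol, both in electronic energy in the gas phase.

B: What about the energy between the minima there?

A: The single points leave a reaction energy in electronic energy between the minima at the two ends of the path at ωB97M-V/def2-TZVP//B3LYP-D3(BJ)/def2-SVP in the gas phase that comes to 15.9 kcal/mol.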